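Notes to self on what "the barrier" of this cycloaddition means. Start with the drawn structures. The diene `[CH2:4]=[CH:9]/[CH:2]=[CH:7]/COC` carries a methoxymethyl group on C7, while its other end, C4, is a plain methylene. The alkene `N#C/[CH:8]=[CH:3]\C#N` has one cyano group on each of C8 and C3, on the same side of the double bond. C4-C8 forms and C7-C3 forms. C4-C9, C2-C7 and C8-C3 each drop to a single bond, and C9-C2 rises to a double bond. The product `COC[C@H]1C=CC[C@H](C#N)[C@@H]1C#N` is a cyclohexene. At the transition state the reacting atoms form a ring of six atoms, and the approach is exo.

The forecaster reasoned that the two cyano groups should make the alkene a good match for the diene. It reasoned that the exo approach and the group on C7 would add something on top of the barrier of a simple pair. For the reaction energy the forecaster argued that trading two pi bonds for two sigma bonds should release much energy, and it thought that lost conjugation would take a bit back.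

Convention before any energy: barriers are counted from the separated molecules; unless something else is named they are given in electronic energy, in the gas phase, at ωB97M-V/def2-TZVP//B3LYP-D3(BJ)/def2-SVP. For this saddle point I get a 14.2 kcal/mol barrier in electronic energy above the separated molecules at ωB97M-V/def2-TZVP//B3LYP-D3(BJ)/def2-SVP in the gas phase. On the height of the climb, the blind forecast of 17.0 kcal/mol for the barrier in electronic energy above the separated molecules at ωB97M-V/def2-TZVP//B3LYP-D3(BJ)/def2-SVP in the gas phase lies 2.8 kcal/mol over the calculated value. The two sides of the equation are linked by a reaction energy in electronic energy between the separate, relaxed molecules of the two sides at ωB97M-V/def2-TZVP//B3LYP-D3(BJ)/def2-SVP in the gas phase that comes to -50.8 kcal/mol. The blind forecast of -38.0 kcal/mol for the reaction energy in electronic energy between the separate, relaxed molecules of the two sides at ωB97M-V/def2-TZVP//B3LYP-D3(BJ)/def2-SVP in the gas phase lies 12.8 kcal/mol over the calculated value.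

Now the starting point of the count. The same saddle point stands at a 19.6 kcal/mol barrier in electronic energy above the complex of the two partners at ωB97M-V/def2-TZVP//B3LYP-D3(BJ)/def2-SVP in the gas phase. At the level of the geometry, counted from the complex of the two partners the barrier in electronic energy at B3LYP-D3(BJ)/def2-SVP in the gas phase is 7.0 kcal/mol higher than counted from the separated molecules. One caution: in a basis of this size each partner borrows the other's basis functions once the two are close, which lowers the complex and the transition state by a few kcal/mol against the separated molecules (basis-set superposition).

Then the level of theory, with the geometries kept fixed: the barrier in electronic energy above the separated molecules in the gas phase, always with the saddle point and the minima on both sides as optimised at B3LYP-D3(BJ)/def2-SVP, comes to 7.9 kcal/mol at B3LYP-D3(BJ)/def2-SVP, 18.2 kcal/mol at B3LYP/6-31G(d), 13.7 kcal/mol at ωB97X-D/6-311+G(d,p) and 14.2 kcal/mol at ωB97M-V/def2-TZVP. As shifts against the geometry's own level, going from B3LYP-D3(BJ)/def2-SVP to B3LYP/6-31G(d)//B3LYP-D3(BJ)/def2-SVP, in electronic energy in the gas phase, raises the barrier, counted from the separated molecules, by 10.3 kcal/mol. Likewise, going from B3LYP-D3(BJ)/def2-SVP to ωB97X-D/6-311+G(d,p)//B3LYP-D3(BJ)/def2-SVP, in electronic energy in the gas phase, raises the barrier, counted from the separated molecules, by 5.8 kcal/mol.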